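The bonds to be made and broken are read off the drawing: `[N-:2]=[N+:6]=[O:3].CC(C)(C)OC[C:1]#[CH:4]>>CC(C)(C)OC[c:1]1[o:3][n:6][n:2][cH:4]1`. As drawn, from left to right, this step is a 1,3-dipolar cycloaddition of nitrous oxide to an alkyne.

Two bonds have to be made, O3-C1 and N2-C4, and no bond is cut outright. On the left stand two molecules. One is nitrous oxide, a chain of three atoms, drawn with N2 as the end nitrogen carrying the formal negative charge, N6 as the middle nitrogen carrying the formal positive charge, and O3 as the oxygen end. The other is a terminal alkyne, the tert-butyl ether of propargyl alcohol, with its triple bond between C1 and C4. C4 is the terminal alkyne carbon and carries one hydrogen. C1 is the inner alkyne carbon and carries a methylene group, whose oxygen bears the tert-butyl group. On the right stands one molecule, a five-membered ring of one oxygen, two nitrogens and two carbons, in the order C1, O3, N6, N2, C4. The oxygen end of the nitrous oxide lands on the carbon with the side chain, and the nitrogen end lands on the carbon with the hydrogen. The two formal charges are gone from the drawing. With the ring written in localised bonds, O3-N6 drops to a single bond, and C1-C4, once triple, drops to a double bond.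

The class is one in which two molecules become one; energies, geometries and harmonic frequencies alike come from B3LYP-D3(BJ)/def2-SVP, gas phase; for both reaction energies the reactant side's energy is taken off the product side's: a difference between the separate, relaxed molecules of the two sides. In electronic energy the reaction energy is -47.7 kcal/mol, with zero-point energy -44.1 kcal/mol: this step's correction comes to +3.6 kcal/mol. Zero-point energy is what vibrations hold even at absolute zero; two molecules end as one, so free motion has turned into further vibrations, and the product side holds more zero-point energy. Over all 22,029 computed steps in which two molecules become one, whatever their class, none larger than 28 non-hydrogen atoms, the corrections centre on a median of +4.5 kcal/mol, with four in five between +3.4 kcal/mol and +5.6 kcal/mol; a step of an unknown class can go by this: add 4.5 kcal/mol to its electronic reaction energy, give or take 1.1 kcal/mol. That count is mostly of cycloadditions, though, and a whole class of any kind can lie outside its margin. In this one class 56 steps are counted: median correction +3.5 kcal/mol, four fifths of them between +3.2 kcal/mol and +3.9 kcal/mol; this step lies inside that range. The finer rule puts the reaction energy with zero-point energy of a further step of the class at its electronic reaction energy plus 3.5 kcal/mol, margin 0.4 kcal/mol (how far that range reaches from its median); both margins are on the correction between the two kinds of energy, neither on the level's own error. For this step the coarser estimate is -43.2 kcal/mol, the computed value -44.1 kcal/mol: 0.9 kcal/mol away, inside the coarser rule's margin of 1.1 kcal/mol. The class's rule, worked likewise: -47.7 kcal/mol plus 3.5 kcal/mol gives -44.2 kcal/mol, 0.1 kcal/mol from the computed -44.1 kcal/mol, inside the class's margin of 0.4 kcal/mol; on this step the class's rule is the closer of the two.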